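The question is how the step `CCC(=O)[C:8]1=[CH:6][CH2:2][S:5](=O)(=O)[C:9]1(C)C>>CCC(=O)[C:8]([CH:6]=[CH2:2])=[C:9](C)C.O=[S:5]=O` runs from the reactant end to the product end: where the transition state lies, how high the barrier is and how the two breaking bonds behave.

S5 is the sulfur atom of a sulfonyl group: it carries two oxygen atoms by double bonds and sits between two carbons, C2 and C9. C2 is a methylene carbon with two hydrogens, and its other neighbour is C6, which bears one hydrogen. C9 carries two methyl groups and no hydrogen, and its other neighbour is C8. C8 bears the propanoyl group, whose carbonyl carbon is attached directly to the ring, and C8 is joined to C6 by the ring's double bond. The reactant `CCC(=O)[C:8]1=[CH:6][CH2:2][S:5](=O)(=O)[C:9]1(C)C` holds a five-membered ring. C6 and C8 have no bond to S5 in the drawing.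

Two bonds break as drawn, C2-S5 and C9-S5. S5 leaves with both its oxygen atoms as `O=S=O`, so the product side holds two molecules. On the carbon side, C2-C6 rises to a double bond, C8-C9 rises to a double bond, and C6-C8 drops to a single bond. The four carbons then read as a chain in the order C2, C6, C8, C9, with a double bond at each end, in the diene `[CH2:2]=[CH:6][C:8](C(=O)CC)=[C:9](C)C`. The propanoyl group stays on C8 and the two methyl groups stay on C9.

As drawn, from left to right, this step is a cheletropic loss of sulfur dioxide from a 3-sulfolene to a diene.

Open are the place of the transition state, its height and the way the two breaking bonds share the path.

Unless something else is named, an energy here is an electronic energy at B3LYP-D3(BJ)/def2-SVP in the gas phase and a barrier is counted from the minimum at the reactant end of the path. By bond order is meant the Wiberg bond order in the IAO basis.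

The atoms to watch along the path are C2, C9 and S5. 2% into the stretch of the path in which the bonds change, the electronic energy at B3LYP-D3(BJ)/def2-SVP in the gas phase stands at 8.3 kcal/mol above the minimum at the reactant end of the path; C2-S5 is 1.86 Å long (bond order 0.71), C9-S5 is 1.94 Å long (0.65).

Where does the transition state lie? The transition state lies at 50% of the stretch of the path in which the bonds change. Judged by how far the bond changes have come, the transition state is late.

How high does the saddle point stand? The calculation gives a 24.5 kcal/mol barrier in electronic energy above the minimum at the reactant end of the path at B3LYP-D3(BJ)/def2-SVP in the gas phase. Beside it stands a 38.4 kcal/mol barrier in electronic energy above the minimum at the reactant end of the path at ωB97M-V/def2-TZVP//B3LYP-D3(BJ)/def2-SVP in the gas phase.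

Do C9-S5 and C2-S5 break together or one after the other? Along the path C9-S5 and C2-S5 change together. C9-S5 reaches half of its change at 43% of the stretch of the path in which the bonds change, and C2-S5 reaches half of its change at 44% of that stretch. The path has a single stage.

Beyond the transition state, C2, C9 and S5 are again the atoms to read. 75% into the stretch of the path in which the bonds change, the electronic energy at B3LYP-D3(BJ)/def2-SVP in the gas phase stands at 20.8 kcal/mol above the minimum at the reactant end of the path; C2-S5 is 2.67 Å long (bond order 0.11), C9-S5 is 2.62 Å long (0.12). The point at 75% of that stretch is not the path's end: its energy stands 17.1 kcal/mol above the minimum at the product end of the path. The whole step has a reaction energy that comes to 3.7 kcal/mol in electronic energy between the minima at the two ends of the path at B3LYP-D3(BJ)/def2-SVP in the gas phase. With the geometries unchanged, a better level, ωB97M-V/def2-TZVP, gives this step a reaction energy of +16.1 kcal/mol.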